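Read from `N#CC[N:4]=[N+:5]=[N-:3].CCOC(=O)[C:9]#[CH:1]>>CCOC(=O)[c:9]1[n:3][n:5][n:4](CC#N)[cH:1]1`, the bonds to be made are N4-C1 and N3-C9, and the bonds whose bond order is reduced are N4-N5, N5-N3 and C1-C9. The step drawn here, read from left to right, is a 1,3-dipolar cycloaddition of an azide to an alkyne. The azide `N#CC[N:4]=[N+:5]=[N-:3]` is a chain of three nitrogen atoms, N4, N5 and N3. N4 bears a methylene group, and that methylene carries a cyano group; this cyanomethyl substituent is all that N4 holds beyond the azide chain. N5, in the middle of the chain, is drawn with a formal positive charge. N3, at the open end, is drawn with a formal negative charge and bears no substituent. The alkyne `[CH:1]#[C:9]C(=O)OCC` holds the triple bond C1-C9. C1 is the terminal carbon and bears one hydrogen. C9 bears the ester group, an ethyl ester joined through its carbonyl carbon. The pairing as drawn is specific: N4, the substituted nitrogen, joins C1, the carbon with the hydrogen, and N3, the unsubstituted nitrogen, joins C9, the carbon with the ester group. The cyano group and the ester group take part in none of the bonds that change. The product `CCOC(=O)[c:9]1[cH:1][n:4](CC#N)[n:5][n:3]1` has a new five-membered triazole ring, closed by the N4-C1 and N3-C9 bonds, in which C1 stands between N4 and C9; N4 now bears the cyanomethyl substituent as a ring atom, C1 its hydrogen and C9 the ester group. The geometries come from B3LYP-D3(BJ)/def2-SVP; the barriers, electronic energies in the gas phase, count from the separated molecules. -2.4 kcal/mol: by so much this step's barrier moves from M06-2X/def2-TZVP, 19.1 kcal/mol, to ωB97M-V/def2-TZVP, 16.7 kcal/mol. The 131 steps of its class computed alike show -2.7 kcal/mol in the median for that change, eight of ten between -3.2 kcal/mol and -2.3 kcal/mol: this step lies inside that span. For a next step of this class computed alike: add the class's median to the barrier at M06-2X/def2-TZVP and allow for 0.5 kcal/mol: in eight of ten or more of these steps the sum lay that near the barrier at ωB97M-V/def2-TZVP. For this step the sum is 16.4 kcal/mol and the barrier at ωB97M-V/def2-TZVP 16.7 kcal/mol: 0.3 kcal/mol apart, within the allowance; taken as it is, the barrier at M06-2X/def2-TZVP misses that at ωB97M-V/def2-TZVP by 2.4 kcal/mol; this step is one of the 131 steps counted.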